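`CO[C:11]1=[CH:5][C@H:2]2[O:9][C:3](=O)[C@@H:1]1[C:7](SC)=[C:4]2C`

In the drawn reactant, C1 and C2 are the two bridgehead carbons, and each carries one hydrogen. C1 holds the carbonyl carbon C3 and stands next to C11, which bears the methoxy group, and C7, which bears the methylthio group. C2 holds the ring oxygen O9 and stands next to C5, which bears only hydrogen, and C4, which bears the methyl group. The reaction as drawn is `CO[C:11]1=[CH:5][C@H:2]2[O:9][C:3](=O)[C@@H:1]1[C:7](SC)=[C:4]2C>>CO[c:11]1[cH:5][cH:2][c:4](C)[c:7](SC)[cH:1]1.O=[C:3]=[O:9]`. The step drawn here, read from left to right, is a retro-Diels-Alder loss of carbon dioxide from the bicyclic adduct of a 2-pyrone and an alkyne. The two bonds that break are C1-C3 and C2-O9. The atoms C3 and O9 leave in carbon dioxide, and the six-membered ring of C1, C11, C5, C2, C4 and C7 remains as the benzene ring of the product.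

The forecaster reasoned that forming a benzene ring and carbon dioxide would give the step a very large driving force, and it expected an early transition state for that reason. The two breaking bonds were not expected to be equivalent. The forecaster argued that a carbon-oxygen bond at an allylic, donor-substituted position should stretch more easily than a carbon-carbon bond to a carbonyl carbon. The methoxy group on C11 should help C2-O9 lengthen through C11 and C5, so C2-O9 would change before C1-C3. One stage was expected, with a single transition state and no intermediate. The forecaster reasoned that the donor substituents would lower the barrier, and it guessed a value accordingly.

For what follows, energies are given in electronic energy at B3LYP-D3(BJ)/def2-SVP in the gas phase, unless something else is named, and a barrier is counted from the minimum at the reactant end of the path. Charges are IAO charges and bond orders are Wiberg bond orders in the IAO basis.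

How many stages does the path have? The blind forecast that the path would run in one stage holds: the path runs in one stage. Where does the transition state lie? The transition state lies at 32% of the stretch of the path in which the bonds change. The blind forecast that the transition state would be early holds: the two breaking bonds have made 34% of their change in bond order at the transition state, on average: by that measure (under 40% early, over 60% late) it is early; where it lies on the way, in per cent of the stretch, is another measure.

How high is the climb to that point? The calculation offers a barrier in electronic energy above the minimum at the reactant end of the path at ωB97M-V/def2-TZVP//B3LYP-D3(BJ)/def2-SVP in the gas phase that comes to 17.2 kcal/mol. On the path itself it finds a barrier in electronic energy above the minimum at the reactant end of the path at B3LYP-D3(BJ)/def2-SVP in the gas phase that comes to 11.8 kcal/mol. The blind forecast of 25.0 kcal/mol for the barrier in electronic energy above the minimum at the reactant end of the path at B3LYP-D3(BJ)/def2-SVP in the gas phase was 13.2 kcal/mol too high.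

In which sequence do C1-C3 and C2-O9 change? The blind forecast that C2-O9 would change before C1-C3 along the path holds: along the path C2-O9 changes before C1-C3. C2-O9 is half changed at 32% of the stretch of the path in which the bonds change, and C1-C3 is half changed at 58% of that stretch.

Turning to C1-C3 and C2-O9 themselves, at 52% of the stretch of the path in which the bonds change the electronic energy at B3LYP-D3(BJ)/def2-SVP in the gas phase is 7.2 kcal/mol above the minimum at the reactant end of the path, with C1-C3 at 1.83 Å (bond order 0.53), C2-O9 at 2.17 Å (0.18). Then, at C1-C3 and C2-O9 again, at 96% of that stretch the energy is -22.4 kcal/mol, with C1-C3 at 2.34 Å (bond order 0.10), C2-O9 at 2.49 Å (0.01). At 96% of that stretch the path is not yet at its end: the energy there lies 26.6 kcal/mol above the minimum at the product end of the path. The calculation gives a -49.0 kcal/mol reaction energy in electronic energy between the minima at the two ends of the path at B3LYP-D3(BJ)/def2-SVP in the gas phase.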